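`Brc1ccc(/[CH:1]=[CH:3]\[O:2][CH2:9][C:8]#[CH:4])cc1`

The ring of atoms in which the bonds change has six members at the saddle point, C1, C3, O2, C9, C8 and C4, and these labels stand in the reaction as drawn: `Brc1ccc(/[CH:1]=[CH:3]\[O:2][CH2:9][C:8]#[CH:4])cc1>>Brc1ccc([C@@H:1]([CH:4]=[C:8]=[CH2:9])[CH:3]=[O:2])cc1`. As drawn, from left to right, this step is a propargyl Claisen-type [3,3]-sigmatropic rearrangement to an allene.

The reactant is an ether, and O2 carries two carbon arms. On one side it is bonded to C3, a carbon of the double bond C1-C3. C3 bears one hydrogen, and C1 bears one hydrogen and a benzene ring with a bromine atom at the position opposite the chain. As drawn, the benzene ring on C1 and the oxygen on C3 stand on the same side of that double bond. On the other side O2 is bonded to C9, a methylene carbon, and C9 is bonded to C8, the inner carbon of a terminal alkyne. C4 is the outer alkyne carbon and bears one hydrogen. C1 and C4 stand at the two ends of the chain, linked through C3, O2, C9 and C8.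

One bond forms and one breaks. C1-C4 forms, a new carbon-carbon bond between the alkene end and the alkyne end. O2-C9 breaks, and the ether link is lost. C3-O2 rises to a double bond, and C1-C3 drops to a single bond. C9-C8 rises to a double bond, and C8-C4 drops from a triple bond to a double bond. The carbon-bromine bond and the benzene ring stand as drawn on both sides.

New in the product are an aldehyde at C3 and an allene running through C4, C8 and C9, with C9 now a methylene end. C1 now bears a hydrogen, the bromophenyl ring, the aldehyde carbon C3 and the allene carbon C4, four different groups, and it is drawn as a stereocentre of one configuration.

In this class one molecule passes through the saddle point; level, geometries and harmonic frequencies: B3LYP-D3(BJ)/def2-SVP, gas phase; both barriers count from the reactant at its lowest located minimum. Added here is the change in zero-point energy, the energy that a molecule's vibrations keep even at absolute zero. This reaction's barrier: 27.7 kcal/mol in electronic energy, 25.8 kcal/mol with zero-point energy; the correction is -1.9 kcal/mol. 177 reactions of the class are counted: their median correction is -1.8 kcal/mol, and four of five run from -2.0 kcal/mol to -1.1 kcal/mol. A margin of 0.7 kcal/mol around the electronic barrier less 1.8 kcal/mol took in at least four in five of these reactions: keep it for a further reaction. Here: 25.9 kcal/mol with the median correction, 25.8 kcal/mol by the calculation: 0.1 kcal/mol apart, inside the margin.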